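Problem. Take the rearrangement `C[C:7](C)(N)[N+:6]#[C-:4]>>C[C:7](C)(N)[C:4]#[N:6]`, in which the two-atom unit made of N6 and C4 changes the atom by which it holds on to C7. How high is the barrier above the reactant, and which of the two changing bonds, C7-N6 or C7-C4, is further along at the transition state? The energies at B97-D3/def2-mSVP are enthalpies in the gas phase, each side as the set optimised it: the energies and the saddle point come from the data set of Grambow, Pattanaik and Green, which checked that the motion of the imaginary mode fits the bonds that change and reports no path followed down from the saddle point. Ours, at B3LYP-D3(BJ)/def2-SVP on the set's geometries, are the bond orders (Wiberg, IAO basis), the IAO charges and any energy named at that level. The set lists the step the other way round, so the barrier at the set's level is counted from the set's energies of the saddle point and of the side told here as the reactant.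

Solution. Read the structures as drawn. In the reactant, C7 carries two methyl groups, an amino group and N6; N6 has a formal positive charge and a triple bond to C4, which is terminal and formally negative. In the product, C7 keeps its methyl groups and its amino group but is bonded to C4, and N6 is the terminal atom. The triple bond between C4 and N6 is drawn on both sides. That leaves two bonds to deal with: C7-N6 breaks and C7-C4 forms.

What kind of transition state is this? The reacting atoms C7, N6 and C4 form a ring of three atoms. How long are the two ring bonds to C7 there? The optimised saddle point has 2.32 Å for C7-N6 and 2.28 Å for C7-C4 at the transition state. For reference, the reactant shows C7-N6 measuring 1.47 Å in the reactant, and the product shows C7-C4 measuring 1.49 Å in the product.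

How far has each bond come? In bond-order terms, C7-N6 has made 81% of its change in bond order at the transition state, and C7-C4 has made 21% of its change in bond order. The comparison asked for: at the transition state, C7-N6 is further along than C7-C4.

How high is the climb? The calculation finds a barrier of 26.8 kcal/mol above the reactant. Where does the product side lie? The step comes with a reaction energy of -16.9 kcal/mol. For the way back there is a reverse barrier of 43.7 kcal/mol above the product.

In short: a barrier of 26.8 kcal/mol above the reactant at B97-D3/def2-mSVP; C7-N6 further along than C7-C4 at the transition state.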